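In `[CH2:3]=[S+:1][O-:6].C[C:4](C)=[CH:9]c1ccncc1>>C[C:4]1(C)[O:6][S:1][CH2:3][C@@H:9]1c1ccncc1`, two new bonds have to form, C3-C9 and O6-C4. No bond has to break outright: C3-S1 drops to a single bond, and C9-C4 drops to a single bond. S1-O6 is drawn as a single bond on both sides. In the sulfine, C3 is a methylene carbon doubly bonded to S1, and S1 carries the positive formal charge while O6 carries the negative one. In the alkene, C4 bears two methyl groups, and C9 bears one hydrogen and a pyridine ring. The pyridine ring and the methyl groups contain none of the bonds that change. C3 joins C9 and O6 joins C4, so a ring closes through C4, O6, S1, C3 and C9. In the product, S1 is bonded to O6 and C3, C4 to O6 and C9, and C9 to C3, C4, the pyridine ring and one hydrogen. That product is a five-membered ring of three carbons, one oxygen and one sulfur, and it bears no formal charges.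

As drawn, from left to right, this step is a 1,3-dipolar cycloaddition of a sulfine (a thiocarbonyl oxide) to an alkene.

The drawing leaves three matters open: the height of the climb, the place of the transition state along the path, and the way the bonds change. What follows is electronic energy at B3LYP-D3(BJ)/def2-SVP in the gas phase wherever nothing else is named, with each barrier counted from the complex of the two partners. Charges are IAO charges and bond orders are Wiberg bond orders in the IAO basis.

The pairs of atoms to watch are C3 with C9 and O6 with C4: 26% into the stretch of the path in which the bonds change, the electronic energy at B3LYP-D3(BJ)/def2-SVP in the gas phase stands at 15.5 kcal/mol above the complex of the two partners; C3-C9 is 2.41 Å long (bond order 0.20), O6-C4 is 2.39 Å long (0.14). Where does the transition state lie? The transition state lies at 41% of the stretch of the path in which the bonds change. Judged by how far the bond changes have come, the transition state is early. The climb to this saddle point amounts to a barrier of 17.8 kcal/mol in electronic energy above the complex of the two partners at B3LYP-D3(BJ)/def2-SVP in the gas phase. Evaluated on the same geometry, the climb comes out as a barrier of 24.6 kcal/mol in electronic energy above the complex of the two partners at ωB97M-V/def2-TZVP//B3LYP-D3(BJ)/def2-SVP in the gas phase.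

Do the bonds change together or one after the other? Along the path the bonds change in one stage. For the two new bonds, C3-C9 is half changed at 48% of the stretch of the path in which the bonds change, and O6-C4 is half changed at 58% of that stretch.

The same two bonds, C3-C9 and O6-C4, are the ones to look at again: 51% into the stretch of the path in which the bonds change, the electronic energy at B3LYP-D3(BJ)/def2-SVP in the gas phase stands at 16.6 kcal/mol above the complex of the two partners; C3-C9 is 2.09 Å long (bond order 0.54), O6-C4 is 2.16 Å long (0.38). The point at 51% of that stretch is not the path's end: its energy stands 49.3 kcal/mol above the minimum at the product end of the path. The step carries a reaction energy in electronic energy between the minima at the two ends of the path at B3LYP-D3(BJ)/def2-SVP in the gas phase that comes to -32.7 kcal/mol. A basis as small as def2-SVP describes oxidised sulfur poorly. B3LYP-D3(BJ)/def2-SVP puts this step's reaction energy too low: on the same geometries ωB97M-V/def2-TZVP gives -29.5 kcal/mol.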